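Which bonds have to break, and which have to be made, in `C[C@:8]12[C@@H](C3CC3)[C@H]([N+](=O)[O-])[C@H:3]([CH:2]=[N:1]1)[N:9]=[N:7]2>>C[C:8]1=[N:1][CH:2]=[CH:3][C@@H]([N+](=O)[O-])[C@@H]1C1CC1.[N:9]#[N:7]`? Two bonds break: C8-N7 and N9-C3. No pair of atoms that stands apart in the reactant is joined in the products, so the step closes no new link between separate atoms. What is gained elsewhere is gained in bonds that are already there.

The step drawn here, read from left to right, is a retro-Diels-Alder loss of dinitrogen from the bicyclic adduct of an azine and an alkene.

What does the reactant look like? `C[C@:8]12[N:1]=[CH:2][C@H:3]([N:9]=[N:7]1)[C@@H]([N+](=O)[O-])[C@@H]2C1CC1` is a bicycle with eight ring atoms. C8 and C3 are its two bridgeheads, and three bridges of two atoms each join them. The first bridge is the pair N7 and N9, joined to each other by a double bond, with N7 on C8 and N9 on C3. The second bridge is the pair N1 and C2, also joined by a double bond, with N1 on C8 and C2 on C3. The third bridge is a pair of saturated carbons that carry no labels.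

What leaves, and what remains? Cutting C8-N7 and N9-C3 sets the pair N7 and N9 free as `N#N`. The remainder is `C[C:8]1=[N:1][CH:2]=[CH:3][C@@H]([N+](=O)[O-])[C@@H]1C1CC1`, a ring of six atoms: C8, N1, C2, C3 and the two saturated carbons.

How do the bonds that remain differ between the two ends, as drawn? C8-N1 rises to a double bond. C3-C2 rises to a double bond. C2-N1 drops to a single bond. N7-N9 rises to a triple bond.

Which groups sit on the reacting atoms and beside them? C8 bears a methyl group, and the saturated carbon joined to it bears a cyclopropyl group and a hydrogen. C3 bears a hydrogen, and the saturated carbon joined to it bears a nitro group and a hydrogen. C2 bears a hydrogen, and N1 bears no group at all. The carbon end of C8-N7 therefore carries a methyl group, and the carbon end of N9-C3 carries a hydrogen. In the product the methyl group is still on C8, and the nitro group is still on the carbon beside C3.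

Counted from the minimum at the reactant end of the path, the energies are electronic, at B3LYP-D3(BJ)/def2-SVP in the gas phase; how far a bond has come is measured by the share made of its change in Wiberg bond order from end to end of the path.

The barrier comes to 6.1 kcal/mol, the reaction energy to -35.5 kcal/mol.

At the saddle point C8-N7 measures 1.78 Å (bond order 0.60) and N9-C3 measures 1.84 Å (bond order 0.58).

36%: so far, on the mean, the two breaking bonds have come at the saddle point; over 376 steps of the class, computed alike, the median is 39%, and the middle eight tenths run from 36% to 42%: this step lies at the lower edge of that span, within a point of its end.

Up to a reaction energy of -35.3 kcal/mol, their median, these steps make up the more downhill half, with saddle points at a median of 38%; the other half at 39%: within a point of each other: in this class the two halves do not part; this step is of the more downhill half.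

Beside two other classes computed alike, from the most downhill on, each with its median reaction energy and the median of how far the bonds have come at its saddle points: this step's class, 376 steps: -35.3 kcal/mol, 39%; a 1,3-dipolar cycloaddition of a nitrile sulfide to a carbonyl group, 66 steps: -23.5 kcal/mol, 32%; a loss of dinitrogen from a diazirine to a carbene, 59 steps: +3.0 kcal/mol, 39%.

Eight of ten or more of the steps of this step's class keep within 3 points of its median; allow for as much on a next step of the class. At the more reliable ωB97M-V/def2-TZVP the median reaction energy for the 1,3-dipolar cycloaddition of a nitrile sulfide to a carbonyl group would be about -36 kcal/mol in place of -23.5 kcal/mol. At ωB97M-V/def2-TZVP the median reaction energy for the loss of dinitrogen from a diazirine to a carbene would be about -2 kcal/mol in place of +3.0 kcal/mol, so over half of the steps counted for it are downhill, not uphill.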